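I start from the drawing: `CC[O-:2].C1CC[CH:3]([Cl:1])CC1>>CC[O:2][CH:3]1CCCCC1.[Cl-:1]`. The left side has two species. In `CC[O-:2]` the oxygen O2 carries the negative charge. O2 has one carbon neighbour, the methylene end of an ethyl group. The other species is `[Cl:1][CH:3]1CCCCC1`, with a ring of six carbons. C3 is one of those ring atoms. C3 carries Cl1 and one hydrogen, and two ring methylene groups are bonded to it. The right side has `CCOC1CCCCC1` and `[Cl-]`.

I compare the two sides. O2 is joined to C3 on the right, so O2-C3 forms. Cl1 stands alone on the right, so C3-Cl1 breaks. O2 now has two carbon neighbours. The negative charge sits on O2 on the left and on Cl1 on the right. Each side carries one negative charge, and I count the same atoms on both. The ethyl group and the ring carry through untouched. The step drawn here, read from left to right, is a bimolecular nucleophilic substitution of an alkyl halide by an anion.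

C3 is the atom common to O2-C3 and C3-Cl1. The path itself is still open. I fix my terms now. Barriers are counted from the complex of the two partners; unless something else is named they are given in electronic energy, in a conductor-like polarizable continuum model of acetonitrile, at B3LYP-D3(BJ)/ma-def2-SVP (with p functions on hydrogen); the geometries were optimised in that medium too. By bond order is meant the Wiberg bond order in the IAO basis.

I watch O2-C3 and C3-Cl1. In the calculation, at 2% of the stretch of the path in which the bonds change the electronic energy at B3LYP-D3(BJ)/ma-def2-SVP (with p functions on hydrogen) in a conductor-like polarizable continuum model of acetonitrile is 5.9 kcal/mol above the complex of the two partners, with O2-C3 at 2.79 Å (bond order 0.03), C3-Cl1 at 2.03 Å (0.78).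

Now the open points, one at a time. Where does the transition state lie? The transition state comes at 31% of the stretch of the path in which the bonds change.

How far have O2-C3 and C3-Cl1 moved there, as a pair? The two forming and breaking bonds have made 34% of their change in bond order at the transition state, on average: by that measure (under 40% early, over 60% late) it is early; where it lies on the way, in per cent of the stretch, is another measure.

How high is that saddle point? Computed along this path, the step has a 10.9 kcal/mol barrier in electronic energy above the complex of the two partners at B3LYP-D3(BJ)/ma-def2-SVP (with p functions on hydrogen) in a conductor-like polarizable continuum model of acetonitrile. Beside that figure I set a 15.2 kcal/mol barrier in electronic energy above the complex of the two partners at ωB97M-V/def2-TZVP//B3LYP-D3(BJ)/ma-def2-SVP (with p functions on hydrogen) in a conductor-like polarizable continuum model of acetonitrile.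

Do the two bonds change in one motion or one after the other? Along the path O2-C3 lags behind C3-Cl1.

Where does each bond reach its midpoint? C3-Cl1 reaches half of its change at 31% of the stretch of the path in which the bonds change, and O2-C3 reaches half of its change at 56% of that stretch.

The path has a single stage.

Good. I commit to that and move on. Now I read C3 again, with its two partners O2 and Cl1. On the computed path, at 99% of the stretch of the path in which the bonds change the electronic energy at B3LYP-D3(BJ)/ma-def2-SVP (with p functions on hydrogen) in a conductor-like polarizable continuum model of acetonitrile is 24.8 kcal/mol below the complex of the two partners, with O2-C3 at 1.57 Å (bond order 0.86), C3-Cl1 at 3.01 Å (0.03).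

The point at 99% of that stretch is not the path's end: its energy stands 23.7 kcal/mol above the minimum at the product end of the path. The calculation gives a reaction energy in electronic energy between the minima at the two ends of the path at B3LYP-D3(BJ)/ma-def2-SVP (with p functions on hydrogen) in a conductor-like polarizable continuum model of acetonitrile that comes to -48.5 kcal/mol.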